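Let us begin with what the two paths share. We have the same pair of molecules on the board, `C=CC[N+:6](=[CH2:3])[O-:2]` and `[CH:5]#[C:1]Br`, and both paths join them into a five-membered ring. The first molecule brings three ring atoms: O2, N6 and C3. N6 carries the formal positive charge, O2 the formal negative charge, and N6 is doubly bonded to C3. The second molecule brings two ring atoms: C1, which bears the bromine, and C5, which bears the hydrogen. The allyl group on N6 is carried along unchanged on both paths. In both products, C3-N6 drops to a single bond, C1-C5 goes from a triple bond to a double bond, and O2 stays attached to N6.

The fork lies in which alkyne carbon meets which end of the first molecule. On the substituted carbon at carbon path, C3-C1 forms and O2-C5 forms, giving `C=CC[N:6]1[CH2:3][C:1](Br)=[CH:5][O:2]1`. The bromine-bearing carbon is now bonded to C3. With labels, this path reads `C=CC[N+:6](=[CH2:3])[O-:2].Br[C:1]#[CH:5]>>C=CC[N:6]1[CH2:3][C:1](Br)=[CH:5][O:2]1`. On the substituted carbon at oxygen path, C3-C5 forms and O2-C1 forms, giving `C=CC[N:6]1[CH2:3][CH:5]=[C:1](Br)[O:2]1`. The bromine-bearing carbon is now bonded to O2. With labels, that path reads `C=CC[N+:6](=[CH2:3])[O-:2].Br[C:1]#[CH:5]>>C=CC[N:6]1[CH2:3][CH:5]=[C:1](Br)[O:2]1`.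

Two new bonds on each path give us plenty to ask. What are their lengths at each transition state? How high is each barrier? And what separates the two products in energy?

We start with the substituted carbon at carbon path, where O2, N6, C3, C1 and C5 make up a reacting ring of five atoms. The optimised structure has C3-C1 at 2.20 Å and O2-C5 at 2.17 Å at the transition state of the substituted carbon at carbon path. Now we want bond orders, and bond orders are Wiberg bond orders in the IAO basis, at B3LYP-D3(BJ)/def2-SVP. How far has each new bond come? Here C3-C1 has covered 32% of the way to its product bond order at the transition state of the substituted carbon at carbon path, and O2-C5 has covered 25% of the way to its product bond order.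

We put the same questions to the substituted carbon at oxygen path, again with a reacting ring of five atoms. Its saddle point shows C3-C5 at 2.26 Å and O2-C1 at 2.17 Å at the transition state of the substituted carbon at oxygen path. On the bond orders, C3-C5 has covered 30% of the way to its product bond order, and O2-C1 has covered 25% of the way to its product bond order.

Energies come next, and we fix one convention for them: unless something else is named, an energy here is an electronic energy at ωB97M-V/def2-TZVP on geometries from B3LYP-D3(BJ)/def2-SVP in the gas phase, and a barrier is counted from the separated molecules. Each path has its barrier from the common zero, and the barrier in electronic energy above the separated molecules at ωB97M-V/def2-TZVP//B3LYP-D3(BJ)/def2-SVP in the gas phase on the substituted carbon at carbon path, 12.2 kcal/mol, and that on the substituted carbon at oxygen path, 11.3 kcal/mol, are about the same. How wide is the gap between the two? In the calculation, the barrier in electronic energy above the separated molecules at ωB97M-V/def2-TZVP//B3LYP-D3(BJ)/def2-SVP in the gas phase of the substituted carbon at oxygen path and that of the substituted carbon at carbon path lie 0.9 kcal/mol apart, which counts as about the same. Can we name a winner on the board? The substituted carbon at oxygen path and the substituted carbon at carbon path lie too close to name a winner.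

Where do the saddle points stand along their paths? The transition state is early in both paths. And what about the two products? Computed from the relaxed structures, the reaction energy in electronic energy between the separate, relaxed molecules of the two sides at ωB97M-V/def2-TZVP//B3LYP-D3(BJ)/def2-SVP in the gas phase on the substituted carbon at carbon path, -55.5 kcal/mol, and that on the substituted carbon at oxygen path, -56.3 kcal/mol, are about the same.

We write a second pair of barriers on the board: the barrier in electronic energy above the separated molecules at B3LYP-D3(BJ)/def2-SVP in the gas phase on the substituted carbon at carbon path, 7.2 kcal/mol, and that on the substituted carbon at oxygen path, 7.1 kcal/mol, are about the same.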